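`C[C:2]#[C:1]C.c1cncc([S:9][OH:7])c1>>C/[CH:2]=[C:1](\C)[S@@:9](c1cccnc1)=[O:7]`

`C[C:2]#[C:1]C.Fc1c(F)c(F)c([S:9][OH:7])c(F)c1F>>C/[CH:2]=[C:1](\C)[S@:9](c1c(F)c(F)c(F)c(F)c1F)=[O:7]`

One class holds both reactions shown: taken from left to right as drawn, either one is a syn addition of a sulfenic acid to an alkyne over five centres, giving the vinyl sulfoxide.

The 3-pyridyl member and the pentafluorophenyl member share one left-hand partner: an alkyne with a methyl group on each of its two alkyne carbons, C1 and C2. The second partner on that side is a sulfenic acid, in which S9 is bonded to a ring and to a hydroxyl group made up of O7 and H7. The right-hand side of each reaction is one molecule, the vinyl sulfoxide, which holds all the atoms of both partners. For both members the changes in the drawing are the same. Two bonds form, C2-H7 and C1-S9. One bond breaks, O7-H7. C2-C1, a triple bond on the left-hand side, drops to a double bond on the right-hand side. The sulfur-oxygen bond is drawn single on the left-hand side and double on the right-hand side.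

The one group changed from one member to the other is the ring on S9. In the 3-pyridyl member it is a 3-pyridyl ring, six-membered, of five carbons and one nitrogen. In the pentafluorophenyl member it is a pentafluorophenyl ring, six carbons with a fluorine on each of the five that do not bear S9. On both sides of each reaction a ring carbon is bonded directly to S9, so the changed group stands on an atom whose bonds change. The ring nitrogen and the fluorine atoms stand further off, with ring carbons between them and S9.

For both members the reaction energy is taken between the separate, relaxed molecules of the two sides, right-hand side less left-hand side; the same structures, those optimised in the gas phase, are used in both media; which member has the lower, that is the more negative, reaction energy is said only for differences above 1.0 kcal/mol; the reaction energies compared are electronic ones, from the single level B3LYP-D3(BJ)/def2-SVP.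

The 3-pyridyl member's reaction energy in the gas phase amounts to -21.8 kcal/mol, the pentafluorophenyl member's to -19.3 kcal/mol; the difference comes to 2.5 kcal/mol, and the lower value belongs to the 3-pyridyl member.

Taken in a conductor-like polarizable continuum model of acetonitrile, the reaction energy is -20.4 kcal/mol in the 3-pyridyl member's case and -19.2 kcal/mol in the pentafluorophenyl member's; the two differ by 1.2 kcal/mol, with the 3-pyridyl member the lower.

Subtracting the 3-pyridyl member's reaction energy from the pentafluorophenyl member's gives the energy of a formal exchange: the pentafluorophenyl member's reaction forwards, the 3-pyridyl member's backwards.

The 3-pyridyl member's reaction energy shifts by +1.4 kcal/mol between the gas phase and the conductor-like model of acetonitrile; the pentafluorophenyl member's shifts by +0.1 kcal/mol: the difference goes from +2.5 kcal/mol to +1.2 kcal/mol, a change of 1.3 kcal/mol.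

The count for this class covers 217 pairs built from 172 reactions: signs aside, the median is 0.7 kcal/mol for a reaction energy's shift and 0.5 kcal/mol for a difference's change, and 0.9 kcal/mol bounds the change in eight pairs out of ten; for the 144 pairs that can be ranked in the gas phase, the ranking in the conductor-like model of acetonitrile is the same in 133, reversed in none and too close to call in 11; that count includes this pair.

If a further pair from the class is to be judged, carry the difference in the gas phase over unchanged; eight times out of ten the difference in the conductor-like model of acetonitrile lies within 0.9 kcal/mol of that; the lower member stays the lower in 133 of 144 pairs that can be ranked; the 0.5 kcal/mol of a difference compares with 0.7 kcal/mol for a reaction energy on its own: larger, though not double; the accuracy of the continuum model is not what these counts test.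

In this pair the difference changes by 1.3 kcal/mol, outside the rule's 0.9 kcal/mol; and the 3-pyridyl member keeps the lower reaction energy from the gas phase to the conductor-like model of acetonitrile.

How often such an estimate holds was counted on some computed cases of the class; for further cases it may hold less often.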